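`N#C[C:9]1=[C:5](C#N)[C@@:8]2(c3ccoc3)[CH:6]=[CH:11][C@@H:10]1[CH2:3][CH2:4]2`

A cyano group sits on each of C5 and C9, and a furan ring sits on C8, next to C5, in the reaction `N#C[C:9]1=[C:5](C#N)[C@@:8]2(c3ccoc3)[CH:6]=[CH:11][C@@H:10]1[CH2:3][CH2:4]2>>N#C[c:9]1[c:5](C#N)[c:8](-c2ccoc2)[cH:6][cH:11][cH:10]1.[CH2:3]=[CH2:4]`. The step drawn here, read from left to right, is a retro-Diels-Alder loss of an alkene from a bicyclooctadiene to an arene. The reactant has two bridgehead carbons, C8 and C10, joined by three two-carbon bridges. C8 bears the furan ring and C10 bears one hydrogen, and each of these two carbons is a stereocentre. One bridge is C5-C9, drawn as a double bond and carrying both cyano groups: C5 is bonded to C8 and C9 to C10. A second bridge is C6-C11, also drawn as a double bond, with one hydrogen on each carbon: C6 is bonded to C8 and C11 to C10. The third bridge is the saturated unit C3-C4, made of two methylene carbons: C3 is bonded to C10 and C4 to C8. Two bonds break, C8-C4 and C10-C3, and these are the links of the saturated bridge to the bridgeheads. No new sigma bond forms, and the one reactant molecule gives two product molecules. C3-C4 rises to a double bond, which gives ethene, `C=C`. C8-C5, C8-C6, C9-C10 and C10-C11 gain double-bond character. C5-C9 and C11-C6, drawn as double bonds in the reactant, become bonds of a new benzene ring. That ring is the core of the other product, `N#C[c:9]1[cH:10][cH:11][cH:6][c:8](-c2ccoc2)[c:5]1C#N`, where C8 now bears the furan ring as a plain ring substituent, and which has no stereocentre. Barriers from the reactant at its lowest located minimum, in electronic energy, in the gas phase, on geometries optimised at B3LYP-D3(BJ)/def2-SVP. From B3LYP-D3(BJ)/def2-SVP to ωB97M-V/def2-TZVP this step's barrier goes from 27.6 kcal/mol to 34.8 kcal/mol: by +7.2 kcal/mol. That move has a median of +6.8 kcal/mol in its class (78 steps computed alike) and runs from +6.0 kcal/mol to +8.0 kcal/mol in eight of ten: this step lies inside that span. A next step of this class computed alike: its barrier at B3LYP-D3(BJ)/def2-SVP plus the class's median, give or take 1.2 kcal/mol, is what to expect at ωB97M-V/def2-TZVP: it held in eight of ten or more of these steps. For this step too the sum came within the allowance: 34.4 kcal/mol, 0.4 kcal/mol from its barrier at ωB97M-V/def2-TZVP.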